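Notes to self on one cycloaddition pair, kept for later.

Start with the drawing. In `CC[N-:1]/[N+:5](C)=[N:7]/C` three nitrogens form a chain. N1 at one end carries an ethyl group and the formal negative charge. N5 in the middle carries a methyl group and the formal positive charge. N7 at the other end carries a methyl group and is drawn double-bonded to N5. The other molecule, `C1[CH:2]=[CH:9]1`, is a three-membered carbon ring. C2 and C9 are its two alkene carbons, each with one hydrogen, and both are bonded to the same methylene group. Nothing else sits on them, and in the drawing the two carbons look alike; only the labels tell them apart.

The whole change as drawn is `CC[N-:1]/[N+:5](C)=[N:7]/C.C1[CH:2]=[CH:9]1>>CC[N:1]1[N:5](C)[N:7](C)[C@@H:2]2C[C@H:9]12`. Two bonds form: N7-C2 and N1-C9. N7-N5 drops to a single bond, and C2-C9 drops to a single bond. The product `CC[N:1]1[C@H:9]2C[C@H:2]2[N:7](C)[N:5]1C` has a five-membered ring of N1, N5, N7, C2 and C9, sharing C2-C9 with the three-membered ring. All formal charges are gone from the drawing: N1 keeps its ethyl group, N5 and N7 keep their methyl groups, and each nitrogen has three single bonds.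

Where is the fork, then? The bonds give none: both paths make N7-C2 and N1-C9 and reach the same drawn product. The paths go by name, exo and endo. On the exo path the methylene group points away from N5, the dipole's middle atom; on the endo path it points to the side of N5. At either transition state the reacting atoms form a ring of five atoms.

Which name should go with the lower barrier, from the drawing alone? The forecaster reasoned that the endo path would bring the hydrogens of the methylene group close to the methyl group on N5, and that this would cost something. It reasoned that the endo approach would also gain from weak attractive contacts between those hydrogens and the nitrogens of the dipole. The forecaster thought that the ethyl group and the methyl group at the chain ends would hardly discriminate between the two approaches. The forecaster expected that the attractive contacts would outweigh the cost, and that the endo transition state would lie slightly lower than the exo one.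

Energies are given in electronic energy at ωB97M-V/def2-TZVP//B3LYP-D3(BJ)/def2-SVP in the gas phase, unless something else is named, and a barrier is counted from the separated molecules. Now the two barriers: the blind forecast that the endo path would have the lower barrier does not hold: the barrier in electronic energy above the separated molecules at ωB97M-V/def2-TZVP//B3LYP-D3(BJ)/def2-SVP in the gas phase on the exo path, 12.6 kcal/mol, and that on the endo path, 12.1 kcal/mol, are about the same.

Set side by side, the barrier in electronic energy above the separated molecules at ωB97M-V/def2-TZVP//B3LYP-D3(BJ)/def2-SVP in the gas phase of the endo path and that of the exo path lie 0.5 kcal/mol apart, which counts as about the same. The endo path and the exo path lie too close to name a winner.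

Bonding at the saddle points comes next. The bond orders are of Wiberg's kind, in the IAO basis and the charges are IAO charges, at B3LYP-D3(BJ)/def2-SVP. Take the exo path and its two new bonds: at the exo transition state, N7-C2 and N1-C9 are about equally far along. And on the endo path, N7-C2 and N1-C9 are about equally far along at the endo transition state. Where do these saddle points sit along the path? The transition state is early in both paths. Then the progress of each new bond and the charges on its atoms: the two paths are about the same in the share of its change in bond order that N7-C2 has made, the share of its change in bond order that N1-C9 has made, the charge on N7, the charge on N1, the charge on C2 and the charge on C9, all at the transition state.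

For the overall step, the reaction energy in electronic energy between the separate, relaxed molecules of the two sides at ωB97M-V/def2-TZVP//B3LYP-D3(BJ)/def2-SVP in the gas phase on the exo path, -58.3 kcal/mol, and that on the endo path, -58.3 kcal/mol, are about the same.

The barriers from the geometry calculations themselves: the barrier in electronic energy above the separated molecules at B3LYP-D3(BJ)/def2-SVP in the gas phase on the exo path, 7.7 kcal/mol, and that on the endo path, 7.6 kcal/mol, are about the same.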